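Look with me at the groups on the reacting atoms of this step: `C/[CH:1]=[N:9]\[C@H:4](O)[N:5](C)O>>C[C@@H:1](/[N:9]=[CH:4]/O)[N:5](C)O`. A class here gathers steps in which the same bonds change; in this step a carbon-nitrogen bond forms, a carbon-nitrogen bond breaks, a carbon-nitrogen single bond becomes a double bond and a carbon-nitrogen double bond becomes a single bond; its fellow members are steps that start from one molecule, from a public data set, recomputed here. Of a structure only the changing bonds, and which of them have an atom in common, decide on membership; 10 non-hydrogen atoms is the largest member's size.

What do you see at C1? A methyl group, one hydrogen and a double bond to N9. N9 carries no hydrogen and stands between two carbons, C1 and C4. And C4? It is a stereocentre as drawn: it bears one hydrogen and a hydroxyl group, and its remaining bond goes to N5. N5 carries a methyl group and a hydroxyl group, which gives you a nitrogen bonded to three groups, one of them through oxygen.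

Which bonds change? C4-N5 breaks and N5-C1 forms: N5 passes from C4 to C1. C1-N9 drops to a single bond, and C4-N9 rises to a double bond. Where do you find a ring? At the saddle point, where the reacting atoms C1, N9, C4 and N5 form a ring of four atoms. What is new in the product? C1 is now the stereocentre and bears N5, while C4 bears one hydrogen, a hydroxyl group and a double bond to N9.

On geometries from B3LYP-D3(BJ)/def2-SVP throughout: electronic energies in the gas phase, with barriers from the minimum at the reactant end of the path. At M06-2X/def2-TZVP this step's barrier is 50.0 kcal/mol, at ωB97M-V/def2-TZVP 48.8 kcal/mol: a move by -1.2 kcal/mol. In its class, 116 steps computed alike, the same change comes to -1.6 kcal/mol in the median and to between -2.4 kcal/mol and -0.6 kcal/mol in eight of ten: this step lies inside that span. A next step of this class computed alike: its barrier at M06-2X/def2-TZVP plus the class's median, give or take 1.0 kcal/mol, is what to expect at ωB97M-V/def2-TZVP: it held in eight of ten or more of these steps. With nothing added this step's barriers at M06-2X/def2-TZVP and at ωB97M-V/def2-TZVP lie 1.2 kcal/mol apart; with the median added the sum reads 48.4 kcal/mol and misses by 0.4 kcal/mol: within the allowance. The 116 steps counted include this step.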